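`C/[N+:2]([O-:5])=[CH:3]/C1CC1.C[C:9]#[C:8]CO>>C[N:2]1[O:5][C:9](C)=[C:8](CO)[C@@H:3]1C1CC1`

`C/[N+:2]([O-:5])=[CH:3]/C1CC1.CS[C:8]#[C:9]C>>CS[C:8]1=[C:9](C)[O:5][N:2](C)[C@H:3]1C1CC1`

The pair shown is made of two reactions of a single class: from left to right as drawn, a 1,3-dipolar cycloaddition of a nitrone to an alkyne each time.

Both members start from the same nitrone: N2 carries a methyl group and O5, and the N2-C3 double bond ends at C3, which bears a cyclopropyl group and a hydrogen. The partner in each member is an alkyne whose C8-C9 triple bond has a methyl group on C9. On the left-hand side of the hydroxymethyl member, C8 bears a hydroxymethyl group; on that of the methylthio member, C8 bears a methylthio group. The right-hand side of each member is a single molecule with a five-membered ring of N2, O5, C9, C8 and C3. Two new bonds close this ring: C3-C8 forms and O5-C9 forms. N2-C3 drops to a single bond, and the C8-C9 triple bond is a double bond on the right-hand side. The formal charges on N2 and O5 are gone. The one group that is changed is the group on C8, so it sits directly on an atom whose bonds change, on both sides of each reaction. The hydroxymethyl group is attached to C8 through its methylene carbon, the methylthio group through its sulfur.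

For both members the reaction energy is taken between the separate, relaxed molecules of the two sides, right-hand side less left-hand side; lower means more negative or less positive, and a lower member is named only where the two differ by more than 1.0 kcal/mol; the structures of reactants and products were optimised once, at B3LYP-D3(BJ)/def2-SVP, and both levels use them; the reaction energies compared are electronic ones, for the gas phase. The hydroxymethyl member has a reaction energy of -42.3 kcal/mol at B3LYP/def2-SVP, the methylthio member one of -40.7 kcal/mol, so that the hydroxymethyl member lies 1.6 kcal/mol lower. At B3LYP-D3(BJ)/def2-SVP the reaction energy of the hydroxymethyl member is -51.2 kcal/mol and that of the methylthio member -51.2 kcal/mol; the two are the same to the tenth: too close to call. On paper, the methylthio member's reaction forwards and the hydroxymethyl member's backwards add up to an exchange, whose energy is the methylthio member's reaction energy less the hydroxymethyl member's. Putting B3LYP-D3(BJ)/def2-SVP in place of B3LYP/def2-SVP shifts the hydroxymethyl member's reaction energy by -8.9 kcal/mol and the methylthio member's by -10.5 kcal/mol; that takes the difference from +1.6 kcal/mol to 0.0 kcal/mol: a change of 1.6 kcal/mol. From 307 reactions of this class 301 pairs were formed and counted: 0.6 kcal/mol is the median size of a difference's change, 6.6 kcal/mol that of a reaction energy's shift; in eight pairs out of ten the change is 1.3 kcal/mol or less; a lower member is named at B3LYP/def2-SVP in 211 pairs; at B3LYP-D3(BJ)/def2-SVP that member stays lower in 178, gives way in none, and the call is too close in 33; this pair was itself counted. For one more pair from the class, the difference at B3LYP/def2-SVP serves as the estimate at B3LYP-D3(BJ)/def2-SVP, to within 1.3 kcal/mol eight times out of ten; the lower member stays the lower in 178 of 211 pairs that can be ranked; single reaction energies are shifted at least twice as much, 6.6 kcal/mol against 0.6 kcal/mol in the median; the counts compare one setting with the other and give no verdict on either level. Held against that rule, this pair's difference changes by 1.6 kcal/mol, outside the rule's 1.3 kcal/mol; and a ranking is possible at B3LYP/def2-SVP (the hydroxymethyl member lower) but not at B3LYP-D3(BJ)/def2-SVP.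

How often such an estimate holds was counted on some computed cases of the class; for further cases it may hold less often.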